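How far does the barrier of this azide and alkyne step differ from one level of theory to another?

Let us start with the bonds. In `Fc1c(F)c(F)c([N:3]=[N+:2]=[N-:5])c(F)c1F.FC(F)[C:9]#[CH:1]>>Fc1c(F)c(F)c(-[n:3]2[n:2][n:5][cH:1][c:9]2C(F)F)c(F)c1F`, two bonds have to be made: N3-C9 forms, and N5-C1 forms. Read the labels along each molecule. N3 carries the pentafluorophenyl ring, N2 stands in the middle of the azide chain, and N5 is its end atom. In the alkyne, C9 carries the difluoromethyl group and C1 carries the hydrogen. Nothing leaves either molecule: every atom of both ends up in the product, where a five-membered ring holds the two substituents on neighbouring ring atoms.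

As drawn, from left to right, this step is a 1,3-dipolar cycloaddition of an azide to an alkyne.

The saddle point and the minima on both sides were optimised at B3LYP-D3(BJ)/def2-SVP. Every other level you will meet here is a single point on those same geometries. That leaves two questions for you. How far from the geometry's own level does each of the others put the barrier? And what reaction energy does each level give? We need one convention for the numbers: unless something else is named, an energy here is an electronic energy at B3LYP-D3(BJ)/def2-SVP in the gas phase and a barrier is counted from the separated molecules.

Take the shifts now, beginning with the two levels whose names keep the same functional. With B3LYP-D3(BJ)/def2-SVP as the reference, B3LYP/6-31G(d)//B3LYP-D3(BJ)/def2-SVP gives a barrier, counted from the separated molecules, that is 4.8 kcal/mol higher, in electronic energy in the gas phase (this shift includes the effect of dropping the dispersion correction). With that functional name kept and the other basis set in place, with B3LYP-D3(BJ)/def2-SVP as the reference, B3LYP-D3(BJ)/def2-TZVP//B3LYP-D3(BJ)/def2-SVP gives a barrier, counted from the separated molecules, that is 4.9 kcal/mol higher, in electronic energy in the gas phase.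

Now the functional name changes. With B3LYP-D3(BJ)/def2-SVP as the reference, M06-2X/def2-TZVP//B3LYP-D3(BJ)/def2-SVP gives a barrier, counted from the separated molecules, that is 9.2 kcal/mol higher, in electronic energy in the gas phase. Then comes a third name: with B3LYP-D3(BJ)/def2-SVP as the reference, PBE0-D3(BJ)/def2-TZVP//B3LYP-D3(BJ)/def2-SVP gives a barrier, counted from the separated molecules, that is 4.3 kcal/mol higher, in electronic energy in the gas phase. The last of the five brings a fourth name, and with B3LYP-D3(BJ)/def2-SVP as the reference, ωB97M-V/def2-TZVP//B3LYP-D3(BJ)/def2-SVP gives a barrier, counted from the separated molecules, that is 6.4 kcal/mol higher, in electronic energy in the gas phase.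

So what are the barriers themselves, level by level? The barrier in electronic energy above the separated molecules in the gas phase, always with the saddle point and the minima on both sides as optimised at B3LYP-D3(BJ)/def2-SVP, comes to 8.4 kcal/mol at B3LYP-D3(BJ)/def2-SVP, 13.2 kcal/mol at B3LYP/6-31G(d), 13.3 kcal/mol at B3LYP-D3(BJ)/def2-TZVP, 17.6 kcal/mol at M06-2X/def2-TZVP, 12.7 kcal/mol at PBE0-D3(BJ)/def2-TZVP and 14.8 kcal/mol at ωB97M-V/def2-TZVP.

What about the product side, in the same order of levels? The geometry's own level yields a reaction energy that comes to -73.1 kcal/mol in electronic energy between the separate, relaxed molecules of the two sides at B3LYP-D3(BJ)/def2-SVP in the gas phase. Beside it stands a reaction energy that comes to -67.9 kcal/mol in electronic energy between the separate, relaxed molecules of the two sides at B3LYP/6-31G(d)//B3LYP-D3(BJ)/def2-SVP in the gas phase. The next entry is a reaction energy that comes to -64.6 kcal/mol in electronic energy between the separate, relaxed molecules of the two sides at B3LYP-D3(BJ)/def2-TZVP//B3LYP-D3(BJ)/def2-SVP in the gas phase. After that comes a reaction energy that comes to -68.8 kcal/mol in electronic energy between the separate, relaxed molecules of the two sides at M06-2X/def2-TZVP//B3LYP-D3(BJ)/def2-SVP in the gas phase. The calculation then has a reaction energy that comes to -75.1 kcal/mol in electronic energy between the separate, relaxed molecules of the two sides at PBE0-D3(BJ)/def2-TZVP//B3LYP-D3(BJ)/def2-SVP in the gas phase. Closing the series, there is a reaction energy that comes to -73.7 kcal/mol in electronic energy between the separate, relaxed molecules of the two sides at ωB97M-V/def2-TZVP//B3LYP-D3(BJ)/def2-SVP in the gas phase.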